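Study note on one radical step. The forecaster saw the structures, the bonds that change, the level, the medium and what was asked; it saw no number of the calculation.

The step as drawn: `COc1c(c[c:8](Nc2nc(Cl)cc3c2[nH]nc3C(C)C)[cH:7][c:1]1OC)OC.[CH3:9]>>n1c(N[C:8]2C=C(OC)C(OC)=[C:1]([C@H:7]2[CH3:9])OC)c2c(cc1Cl)c(C(C)C)n[nH]2`.

As drawn, the step is an addition of a small carbon radical to a carbon of a six-membered aromatic ring.

On the left is a six-membered ring with three neighbouring methoxy groups, and C1 carries one of them. C8 carries the amine nitrogen that links this ring to a fused bicycle with a chlorine and an isopropyl group. C7 sits between C1 and C8 and carries a hydrogen. On the right, C7 carries that hydrogen and also C9, the methyl carbon. So C7-C9 forms, and C7-C8 and C1-C7 each drop to a single bond.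

The forecaster reasoned that addition at C7 would place the unpaired electron on C8, C1 and the ring carbon para to C7. It reasoned that the nitrogen lone pair at C8 and the two methoxy groups on those positions should give donor stabilization. It expected this to lower the barrier slightly below that of plain benzene. The forecaster argued that a nearly neutral methyl radical would get no strong polar acceleration from the ring. It thought the two substituted neighbours of C7 would add only a small penalty. It expected a real electronic barrier because the ring would give up its aromatic stabilization before the new bond contributed much. The forecaster reasoned that joining two species into one would cost translational and rotational entropy and add to the free energy barrier. It expected only partial relief from new low-frequency modes in the transition state. The forecaster pictured an early transition state with the incoming carbon well separated from the ring. It expected C7-C9 to stand well beyond its final length, and donor stabilization should stretch it marginally.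

Now the calculation. The scale is gas-phase free energy (low modes treated after Grimme, 298 K, 1 atm), from the isolated molecules.

Behind energies and coordinates stands OrbMol v2, which is a neural network potential.

For methyl attack at C7 the calculation shows a barrier that comes to 19.0 kcal/mol. The blind guess of 16.0 kcal/mol for the barrier ended up 3.0 kcal/mol too low. The path started from one starting conformer.

Next comes a reaction energy that comes to -2.7 kcal/mol between the separated, relaxed molecules of both sides.

Now the ring around C7, where the optimised structures have a C7-C8 length of 1.39 Å at the path's start and C1-C7 at 1.39 Å at the path's start. Then come C7-C8 at 1.41 Å at the transition state and C1-C7 at 1.42 Å in the transition state. Then come C7-C8 at 1.50 Å at the product end of the path and C1-C7 at 1.50 Å at the path's end.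

The new bond comes out with C7-C9 measuring 1.55 Å at the end of the path and C7-C9 at 2.16 Å in the transition state. The guess of 2.30 Å for C7-C9 turned out 0.14 Å too long. The potential was trained to match ωB97M-V with def2-TZVPD. The energy of the separated reactants was raised by four tenths of a kcal/mol, a shift fitted to DFT on like steps.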